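How far does the barrier to closing a five-carbon cation into a ring move, and what differs at the transition state, when the group on the cationic centre changes from 3-furyl to acetoxy? The 3-furyl member starts from `C=C[C+](C=C)c1ccoc1`, the acetoxy member from `C=C[C+](C=C)OC(C)=O`. Each has two vinyl arms on that centre, and the varied group is joined to it through a ring carbon in the one case and through an oxygen in the other. With labels on the reacting atoms, the two steps are `c1cc([C+]([CH:8]=[CH2:9])[CH:7]=[CH2:3])co1>>c1cc(C2=[CH:7][CH2:3][CH2:9][CH+:8]2)co1` and `CC(=O)O[C+]([CH:8]=[CH2:9])[CH:7]=[CH2:3]>>CC(=O)OC1=[CH:7][CH2:3][CH2:9][CH+:8]1`. In both, C9-C3 forms, C9-C8 drops to a single bond, C7-C3 drops to a single bond and the bond from C7 to the original cationic centre rises to a double bond. Each drawn product holds a five-membered ring with a cationic carbon in it.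

The varied group stands on the carbon that links C7 and C8. That carbon is at the end of none of the first three of these bonds: it is next to C7 and C8, and two bonds away from C9 and C3. How high is the barrier in each member? How long is the new bond at the transition state? Does the charge on its two ends respond to the group? Where does each step end?

For the energies that come next, energies are given in electronic energy at ωB97M-V/def2-TZVP//B3LYP-D3(BJ)/def2-SVP in the gas phase, unless something else is named, and a barrier is counted from the reactant at its lowest located minimum. In the calculation, from the 3-furyl member to the acetoxy member the barrier in electronic energy above the reactant at its lowest located minimum at ωB97M-V/def2-TZVP//B3LYP-D3(BJ)/def2-SVP in the gas phase goes down by 2.1 kcal/mol, from 14.3 kcal/mol to 12.2 kcal/mol.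

Now the saddle point of each member, beginning with the new bond. How far apart are its two ends there? C9-C3 at the transition state of the acetoxy member, 2.16 Å, is longer than that bond at the transition state of the 3-furyl member, 2.11 Å. As for the position of each saddle point on its path, the transition state of the 3-furyl member is central, and the transition state of the acetoxy member is early.

The two ends of the new bond are also the atoms to inspect for charge. Here by bond order is meant the Wiberg bond order in the IAO basis, by charge the IAO charge, at B3LYP-D3(BJ)/def2-SVP. The two members are about the same in the charge on C9 and the charge on C3, all at the transition state.

Then the end of the step, with the five-membered ring closed. The reaction energy in electronic energy between the separate, relaxed molecules of the two sides at ωB97M-V/def2-TZVP//B3LYP-D3(BJ)/def2-SVP in the gas phase for the acetoxy member, -12.8 kcal/mol, is lower than that for the 3-furyl member, -10.6 kcal/mol.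

The barriers can also be read at the level of the optimised structures: the barrier in electronic energy above the reactant at its lowest located minimum at B3LYP-D3(BJ)/def2-SVP in the gas phase for the acetoxy member, 14.0 kcal/mol, is lower than that for the 3-furyl member, 16.1 kcal/mol.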